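`O=[C:1]1[CH:6]=[C:3](c2ccoc2)[C@H:4]1Cl`

Both paths start from a four-membered ring: the carbonyl carbon C1, then C6, then C3, which bears the furan ring, and C4, which bears a hydrogen and a chlorine. The reactant is drawn as `O=[C:1]1[CH:6]=[C:3](c2ccoc2)[C@H:4]1Cl` on the Z-alkene path and as `O=[C:1]1[CH:6]=[C:3](c2ccoc2)[C@@H:4]1Cl` on the E-alkene path; the two drawings are mirror images, and either enantiomer can take either path. The same bonds change on both paths. C1-C4 breaks and the ring opens. C1-C6 rises to a double bond, which gives the ketene end of the product. C3-C4 rises to a double bond, and C6-C3 drops to a single bond. The furan ring stays attached to C3 on both paths, and none of its bonds stands among those that change.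

The list of bonds therefore leaves the two paths undivided, and the difference lies in the alkene that results. The Z-alkene path runs `O=[C:1]1[CH:6]=[C:3](c2ccoc2)[C@H:4]1Cl>>O=[C:1]=[CH:6]/[C:3](c1ccoc1)=[CH:4]/Cl`, and the E-alkene path runs `O=[C:1]1[CH:6]=[C:3](c2ccoc2)[C@@H:4]1Cl>>O=[C:1]=[CH:6]/[C:3](c1ccoc1)=[CH:4]\Cl`. In the Z-alkene the chlorine ends up on the same side of C3-C4 as the furan ring; in the E-alkene it ends up on the same side as C6.

Several questions are open. How high is the barrier on each path? How do the two products compare in energy with the reactant? How far has each transition state come along its path, and how is charge placed on the two carbons that part company?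

For the energies that now enter, barriers are counted from the reactant at its lowest located minimum; unless something else is named they are given in electronic energy, in the gas phase, at ωB97M-V/def2-TZVP//B3LYP-D3(BJ)/def2-SVP. Set side by side, going from the E-alkene path to the Z-alkene path lowers the barrier in electronic energy above the reactant at its lowest located minimum at ωB97M-V/def2-TZVP//B3LYP-D3(BJ)/def2-SVP in the gas phase by 9.1 kcal/mol, from 35.6 kcal/mol to 26.5 kcal/mol. In the calculation, the Z-alkene path is favoured over the E-alkene path, of the paths computed.

The end points of the two paths come next. The reaction energy in electronic energy between the separate, relaxed molecules of the two sides at ωB97M-V/def2-TZVP//B3LYP-D3(BJ)/def2-SVP in the gas phase on the E-alkene path, 1.1 kcal/mol, is lower than that on the Z-alkene path, 3.2 kcal/mol.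

The saddle points themselves are the remaining subject. For their description, by bond order is meant the Wiberg bond order in the IAO basis, by charge the IAO charge, at B3LYP-D3(BJ)/def2-SVP. Where does each one stand between reactant and product? Here the Z-alkene transition state is central, while the E-alkene transition state is late.

The charges at the two carbons of the breaking bond give a further view of these structures. The carbonyl carbon carries a charge of 0.40 e on C1 at the Z-alkene transition state, set against a charge of 0.42 e on C1 at the E-alkene transition state. At the carbon that bears the chlorine, the charge on C4 at the E-alkene transition state, -0.26 e, and that at the Z-alkene transition state, -0.25 e, are about the same.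

One last question remains: how do the barriers look with the method used for the geometries? The barrier in electronic energy above the reactant at its lowest located minimum at B3LYP-D3(BJ)/def2-SVP in the gas phase on the E-alkene path, 33.4 kcal/mol, is higher than that on the Z-alkene path, 23.3 kcal/mol.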